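At the reactant end of the path lies `CC1=C([N+](=O)[O-])CS(=O)(=O)C1`, a molecule built on a five-membered ring. With labels on the reacting atoms it is `C[C:1]1=[C:9]([N+](=O)[O-])[CH2:4][S:8](=O)(=O)[CH2:3]1`. S8 carries two oxygens and is bonded to the two methylene carbons C3 and C4. C3 is bonded to C1, which carries the methyl group. C4 is bonded to C9, which carries the nitro group. C1 and C9 are joined by the ring's double bond.

The reaction is `C[C:1]1=[C:9]([N+](=O)[O-])[CH2:4][S:8](=O)(=O)[CH2:3]1>>C[C:1]([C:9]([N+](=O)[O-])=[CH2:4])=[CH2:3].O=[S:8]=O`. Sulfur leaves the ring with both its oxygens as `O=[S:8]=O`, and the four ring carbons remain as the open chain `[CH2:3]=[C:1](C)[C:9](=[CH2:4])[N+](=O)[O-]`. C4-S8 and C3-S8 break. C4-C9 rises to a double bond, C1-C3 rises to a double bond, and C9-C1 drops to a single bond. C3 and C4 end up as the two methylene ends of the chain, one on C1 and one on C9.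

What lengths and bond orders do the two bonds to S8 have near the start of the stretch in which they change, and what energy goes with them? Barriers are counted from the minimum at the reactant end of the path; unless something else is named they are given in electronic energy, in the gas phase, at B3LYP-D3(BJ)/def2-SVP. By bond order is meant the Wiberg bond order in the IAO basis. The atoms to watch are S8, C3 and C4. At 3% of the stretch of the path in which the bonds change the electronic energy at B3LYP-D3(BJ)/def2-SVP in the gas phase is 4.9 kcal/mol above the minimum at the reactant end of the path, with C4-S8 at 1.88 Å (bond order 0.70), C3-S8 at 1.87 Å (0.70).

How high is the pass between the ring and the two products? The calculation finds a 21.0 kcal/mol barrier in electronic energy above the minimum at the reactant end of the path at B3LYP-D3(BJ)/def2-SVP in the gas phase, beside a 35.0 kcal/mol barrier in electronic energy above the minimum at the reactant end of the path at ωB97M-V/def2-TZVP//B3LYP-D3(BJ)/def2-SVP in the gas phase.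

Where on the path does the transition state lie? The transition state comes at 53% of the stretch of the path in which the bonds change, and judged by how far the bond changes have come, the transition state is central.

The two bonds to S8 differ as drawn: C3 is attached to the carbon with the methyl group, C4 to the carbon with the nitro group. Does one of them change first, or do they change together? Along the path C4-S8 and C3-S8 change together. C4-S8 is half changed at 47% of the stretch of the path in which the bonds change, and C3-S8 is half changed at 48% of that stretch. At the transition state, C4-S8 and C3-S8 are about equally far along.

Does the path pause at an intermediate on the way from the ring to the products? The path has a single stage.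

The last place to look is the product end of the stretch, where the sulfur and its two oxygens are leaving the four carbons. What remains there of the two bonds to S8? At 98% of the stretch of the path in which the bonds change the electronic energy at B3LYP-D3(BJ)/def2-SVP in the gas phase is 11.3 kcal/mol above the minimum at the reactant end of the path, with C4-S8 at 2.85 Å (bond order 0.05), C3-S8 at 2.79 Å (0.07).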